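On the left of `CC/[N:2]=[C:8](\C)[N:6](C)[C:4](C)=O>>CC[N:2](/[C:8](C)=[N:6]/C)[C:4](C)=O`, N2 carries an ethyl group and is double-bonded to C8. C8 bears a methyl group and is joined by a single bond to N6. N6 carries a methyl group of its own and the acetyl group, whose carbonyl carbon is C4. On the right, the acetyl group stands on N2 beside the ethyl group, and N6 has its methyl group and the link to C8.

What has to change between the two drawings? C4-N2 forms and C4-N6 breaks. N6-C8 rises to a double bond and C8-N2 drops to a single bond. Both nitrogens stay bonded to C8, and C8 keeps its methyl group. As drawn, from left to right, this step is a 1,3-shift of an acyl group between the two nitrogens of an amidine.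

The saddle point and the minima on both sides were optimised at B3LYP-D3(BJ)/def2-SVP. Three questions are open: how high is the barrier, what separates the two sides in energy, and what does each further level give for both, as a single point on those geometries?

What follows is electronic energy at B3LYP-D3(BJ)/def2-SVP in the gas phase wherever nothing else is named, with each barrier counted from the reactant at its lowest located minimum. For the step itself the calculation arrives at a barrier in electronic energy above the reactant at its lowest located minimum at B3LYP-D3(BJ)/def2-SVP in the gas phase that comes to 30.3 kcal/mol. Between the two sides stands a reaction energy of -0.8 kcal/mol in electronic energy between the separate, relaxed molecules of the two sides at B3LYP-D3(BJ)/def2-SVP in the gas phase.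

What does B3LYP/def2-SVP give, with its basis set the one used for the geometries? This single point yields a barrier in electronic energy above the reactant at its lowest located minimum at B3LYP/def2-SVP//B3LYP-D3(BJ)/def2-SVP in the gas phase that comes to 30.3 kcal/mol. For the two sides it comes with a reaction energy of 0.0 kcal/mol in electronic energy between the separate, relaxed molecules of the two sides at B3LYP/def2-SVP//B3LYP-D3(BJ)/def2-SVP in the gas phase. Set against B3LYP-D3(BJ)/def2-SVP, B3LYP/def2-SVP//B3LYP-D3(BJ)/def2-SVP moves the barrier, counted from the reactant at its lowest located minimum, by 0.1 kcal/mol, which counts as about the same, both in electronic energy in the gas phase.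

The next name keeps the functional of that single point and brings a different basis set. What comes of B3LYP/6-31G(d)? Here the calculation has a barrier in electronic energy above the reactant at its lowest located minimum at B3LYP/6-31G(d)//B3LYP-D3(BJ)/def2-SVP in the gas phase that comes to 30.9 kcal/mol. The two sides come out with a reaction energy of -0.1 kcal/mol in electronic energy between the separate, relaxed molecules of the two sides at B3LYP/6-31G(d)//B3LYP-D3(BJ)/def2-SVP in the gas phase. Set against B3LYP-D3(BJ)/def2-SVP, B3LYP/6-31G(d)//B3LYP-D3(BJ)/def2-SVP moves the barrier, counted from the reactant at its lowest located minimum, by 0.6 kcal/mol, which counts as about the same, both in electronic energy in the gas phase.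

The final name, ωB97M-V/def2-TZVP, carries a different functional and a different basis set. What does it give for this saddle point? It arrives at a barrier in electronic energy above the reactant at its lowest located minimum at ωB97M-V/def2-TZVP//B3LYP-D3(BJ)/def2-SVP in the gas phase that comes to 31.1 kcal/mol. The two sides stand at a reaction energy of -1.2 kcal/mol in electronic energy between the separate, relaxed molecules of the two sides at ωB97M-V/def2-TZVP//B3LYP-D3(BJ)/def2-SVP in the gas phase. Set against B3LYP-D3(BJ)/def2-SVP, ωB97M-V/def2-TZVP//B3LYP-D3(BJ)/def2-SVP moves the barrier, counted from the reactant at its lowest located minimum, by 0.8 kcal/mol, which counts as about the same, both in electronic energy in the gas phase.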